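In `C[C:5](=O)[NH:1]/[CH:8]=[CH:6]\N>>C[C:5](=O)[CH:8]1[CH:6](N)[NH:1]1` I have to make C5-C8 and N1-C6 and break N1-C5. That is two bonds formed and one broken. C8-C6 drops to a single bond. Now I read the structures. In the reactant, N1 stands between the carbonyl carbon C5 and the doubly bonded carbon C8. C6 carries the amino group. In the product, C5 hangs on C8, and N1, C8 and C6 close a ring of three atoms. The carbonyl oxygen and the methyl group stay on C5. So C5 trades N1 for C8, and N1 picks up C6. At the saddle point the reacting atoms form a ring of four atoms: C5, N1, C6 and C8.

The saddle point and the minima on both sides were optimised at B3LYP-D3(BJ)/def2-SVP in gas phase. Every other level here is a single point on those same structures. I have two open questions. How high is this barrier at each level? And how far does each number stand from the one at the level that found the structures?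

The level is B3LYP-D3(BJ)/def2-SVP in the gas phase and the energies are given in electronic energy, unless something else is named; a barrier is counted from the minimum at the reactant end of the path. I start with the level that found the structures, where the calculation arrives at a barrier in electronic energy above the minimum at the reactant end of the path at B3LYP-D3(BJ)/def2-SVP in the gas phase that comes to 85.5 kcal/mol. I keep the structures and take the next level, and there I write down a barrier in electronic energy above the minimum at the reactant end of the path at B3LYP/def2-SVP//B3LYP-D3(BJ)/def2-SVP in the gas phase that comes to 85.1 kcal/mol. Then I turn to the remaining level, which yields a barrier in electronic energy above the minimum at the reactant end of the path at ωB97M-V/def2-TZVP//B3LYP-D3(BJ)/def2-SVP in the gas phase that comes to 82.8 kcal/mol.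

Now the two ends of the path, reactant and three-membered ring. I take the levels in the same order. The first entry is a reaction energy in electronic energy between the minima at the two ends of the path at B3LYP-D3(BJ)/def2-SVP in the gas phase that comes to 31.0 kcal/mol. Next I note a reaction energy in electronic energy between the minima at the two ends of the path at B3LYP/def2-SVP//B3LYP-D3(BJ)/def2-SVP in the gas phase that comes to 30.6 kcal/mol. I close this list with a reaction energy in electronic energy between the minima at the two ends of the path at ωB97M-V/def2-TZVP//B3LYP-D3(BJ)/def2-SVP in the gas phase that comes to 26.0 kcal/mol.

Back to the saddle point, for the second question. I take the shifts one at a time. In the calculation, going from B3LYP-D3(BJ)/def2-SVP to B3LYP/def2-SVP//B3LYP-D3(BJ)/def2-SVP, in electronic energy in the gas phase, moves the barrier, counted from the minimum at the reactant end of the path, by 0.4 kcal/mol, which counts as about the same. I write down the other shift as well: going from B3LYP-D3(BJ)/def2-SVP to ωB97M-V/def2-TZVP//B3LYP-D3(BJ)/def2-SVP, in electronic energy in the gas phase, lowers the barrier, counted from the minimum at the reactant end of the path, by 2.7 kcal/mol.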